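The reactant `COC(OC)/[CH:1]=[CH:8]/[CH2:2][SiH:5](C)C` has a dimethoxymethyl group on C1 and a dimethylsilyl group on C2; the product drawn from it is `COC(OC)[C@H:1]([CH:8]=[CH2:2])[SiH:5](C)C`. As drawn, from left to right, this step is a 1,3-silyl shift of an allylsilane.

What stands at each reacting atom in the reactant? C1 and C8 are the two carbons of a double bond drawn trans, and each has one hydrogen. C1 is also bound to the central carbon of the dimethoxymethyl group, which carries two methoxy groups and one hydrogen. C8 joins C1 to C2, a methylene carbon with two hydrogens. C2 is bound to Si5, and Si5 carries one hydrogen and two methyl groups besides.

Which bonds change? Si5-C2 breaks, and Si5-C1 forms as the new bond. C8-C1 drops to a single bond, and C2-C8 rises to a double bond. The hydrogen and the two methyl groups on silicon stay on silicon, and both methoxy groups stay on their carbon.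

What is new in the product? C1 now bears a hydrogen, the dimethoxymethyl group, Si5 and a vinyl group made of C8 and C2. C2 is the methylene end of that vinyl group, with silicon gone from it. C1 has four different groups and is drawn with one configuration, and the reactant has no such centre.

Does any atom enter or leave? Reactant and product are isomers, each with eight carbons, two oxygens and one silicon.

On geometries from B3LYP-D3(BJ)/def2-SVP throughout: electronic energies in the gas phase, with barriers from the reactant at its lowest located minimum. From B3LYP/def2-SVP to B3LYP-D3(BJ)/def2-SVP this step's barrier goes from 51.5 kcal/mol to 49.3 kcal/mol: by -2.2 kcal/mol. The class's own record, 138 steps computed alike: a median move of -1.6 kcal/mol, eight of ten from -2.6 kcal/mol to -0.4 kcal/mol: this step lies inside that span. The barrier at B3LYP/def2-SVP with the class's median added came within 1.2 kcal/mol of the barrier at B3LYP-D3(BJ)/def2-SVP in eight of ten or more of these steps: allow for as much on a next step of the class. This step's own sum, 49.9 kcal/mol, misses its barrier at B3LYP-D3(BJ)/def2-SVP by 0.6 kcal/mol: within the allowance; with nothing added the two barriers lie 2.2 kcal/mol apart; this step is itself among the 138 steps counted.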